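In the labelled reaction `C[C:4](=O)[O:5]/[CH:8]=[CH:7]\[CH:6]=[N:1]\c1ccccc1Cl>>C[C:4](=O)[N:1](c1ccccc1Cl)/[CH:6]=[CH:7]\[CH:8]=[O:5]`, an acetyl group sits on O5 and an ortho-chlorophenyl group sits on N1, the two heteroatoms at opposite ends of a three-carbon chain. The step drawn here, read from left to right, is a 1,5-shift of an acyl group from oxygen to nitrogen. The reactant holds an enol acetate and an imine in one molecule. O5 carries C4, the carbonyl carbon of the acetyl group, and is also bonded to C8. C8 bears one hydrogen and is joined by a double bond to C7, which also bears one hydrogen. C7 is joined by a single bond to C6, the imine carbon, which bears one hydrogen and is double-bonded to N1. Across the C7-C8 double bond, O5 and C6 are drawn cis. Across the N1-C6 double bond, the aryl ring and C7 are drawn trans. The aryl ring has six carbons, with the chlorine on the carbon next to the one bonded to N1. C4 bears a methyl group and an unlabelled carbonyl oxygen, and both stay on C4 in the product. Of the bonds to C4, O5-C4 breaks and N1-C4 forms. The four bonds of the chain between N1 and O5 change order: N1-C6 drops to a single bond, C6-C7 rises to a double bond, C7-C8 drops to a single bond, and C8-O5 rises to a double bond. The product is an amide whose nitrogen N1 bears the acetyl group, the aryl ring and C6; C8 is now an aldehyde carbon with O5 as its carbonyl oxygen, and N1 and C8 stand cis across the new C6-C7 double bond. Gas phase, electronic energies, barriers from the reactant at its lowest located minimum; the geometries come from B3LYP-D3(BJ)/def2-SVP. This step's barrier reads 16.9 kcal/mol at B3LYP/def2-SVP and 11.9 kcal/mol at B3LYP-D3(BJ)/def2-SVP, a move by -5.0 kcal/mol. Over 96 steps of the class, computed alike, that change has a median of -2.5 kcal/mol; its middle eight tenths run from -4.8 kcal/mol to -0.6 kcal/mol: this step lies under the lower end of that span. Add the class's median to a barrier at B3LYP/def2-SVP: in eight of ten or more of these steps the sum lay within 2.3 kcal/mol of the barrier at B3LYP-D3(BJ)/def2-SVP; on a next step of the class allow for as much. For this step the sum is 14.4 kcal/mol and the barrier at B3LYP-D3(BJ)/def2-SVP 11.9 kcal/mol: 2.5 kcal/mol apart, outside the allowance; without the median added the miss is 5.0 kcal/mol; this step is one of the 96 steps counted.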